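`CO[C:1](=[O:4])[N-:7][N+:9]#[C:3]c1cccc(Cl)c1`

Start with what hangs on the reacting atoms: N7 bears a methoxycarbonyl group, whose carbonyl carbon is C1 and whose carbonyl oxygen is O4, and C3 at the other end bears a meta-chlorophenyl ring. The step as drawn is `CO[C:1](=[O:4])[N-:7][N+:9]#[C:3]c1cccc(Cl)c1>>CO[c:1]1[o:4][c:3](-c2cccc(Cl)c2)[n:9][n:7]1`. The step drawn here, read from left to right, is a ring closure of an N-acyl nitrile imine to a 1,3,4-oxadiazole. The ring closes through the carbonyl oxygen of the alkoxycarbonyl group on nitrogen, not through that group's alkoxy oxygen.

The starting material, `CO[C:1](=[O:4])[N-:7][N+:9]#[C:3]c1cccc(Cl)c1`, is an open chain of five atoms in a row, O4, C1, N7, N9 and C3, with a double bond from O4 to C1 and a triple bond from N9 to C3. It is drawn with a negative charge on N7 and a positive charge on N9, and the two cancel, leaving the molecule neutral overall. The product, `CO[c:1]1[n:7][n:9][c:3](-c2cccc(Cl)c2)[o:4]1`, is a five-membered ring holding one oxygen, two nitrogens and two carbons, drawn with no formal charges. It has the same atoms as the starting material. One new bond appears: C3-O4 forms and closes the ring. No connection between atoms breaks in the drawing, and the charges on N7 and N9 are gone. Written with localized bonds, the ring shows the remaining changes. N7-C1 rises to a double bond. C1-O4 drops to a single bond. C3-N9, triple on the left, drops to a double bond.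

Everything here is at B3LYP-D3(BJ)/def2-SVP in the gas phase, the geometries and harmonic frequencies too; each reaction energy is the difference between the reactant and the product, each at its lowest located minimum: what the product side has, less what the reactant side has; the class is one in which one molecule becomes another. This step has an electronic reaction energy of -22.6 kcal/mol; with zero-point energy it stands at -21.1 kcal/mol: a correction of +1.5 kcal/mol. Every vibration keeps some energy even at absolute zero, its zero-point energy; as many molecules leave as entered, and what changes is how stiff the vibrations are. Over all 14,077 computed steps in which one molecule becomes another, whatever their class, none larger than 26 non-hydrogen atoms, the median correction is 0.0 kcal/mol, four in five from -0.9 kcal/mol to +1.8 kcal/mol; for a step whose class is not counted, that gives: the electronic reaction energy as it stands, margin 1.8 kcal/mol. The 134 steps counted for this class have their median correction at +1.6 kcal/mol, and four in five of the corrections lie between +1.5 kcal/mol and +1.9 kcal/mol; this step's own correction lies at the lower end of that range. With the class known, add 1.6 kcal/mol to a further step's electronic reaction energy to get the one with zero-point energy, with a margin of 0.3 kcal/mol (how far that range reaches from its median); neither margin says how accurate a reaction energy is at this level: each measures the spread of the correction. Worked on this step, the rule by the count of molecules keeps -22.6 kcal/mol; computed: -21.1 kcal/mol; 1.5 kcal/mol apart, inside the count's margin of 1.8 kcal/mol. The class's rule on this step: -22.6 kcal/mol plus 1.6 kcal/mol gives -21.0 kcal/mol, 0.1 kcal/mol from the computed -21.1 kcal/mol, inside the class's margin of 0.3 kcal/mol; of the two the class's rule lands nearer. On the same geometries the more reliable ωB97M-V/def2-TZVP gives this step an electronic reaction energy of -31.5 kcal/mol.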